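`C/[CH:5]=[NH+:7]/[CH-:6]N.C[CH2:1]C`

Which bonds have to change before anything can be said about a barrier? C6-C1 forms, C5-H1 forms, and C1-H1 breaks. The two molecules are `C/[CH:5]=[NH+:7]/[CH-:6]N` and `C[CH2:1]C`. In the charged molecule, N7 stands between C5 and C6, with a formal positive charge on N7 and a formal negative charge on C6. Propane gives up H1 from its middle carbon C1. The product is `C[CH2:5][NH:7][CH:6](N)[CH:1](C)C`, an open chain in which C1 is bonded to C6 and the former H1 sits on C5. At the saddle point the reacting atoms C1, H1, C5, N7 and C6 form a ring of five atoms.

What must be fixed before an energy means anything? The convention comes in at this point: unless something else is named, an energy here is an electronic energy at B3LYP-D3(BJ)/def2-SVP in the gas phase, and a barrier is counted from the separated molecules. The saddle point and the minima on both sides were optimised at B3LYP-D3(BJ)/def2-SVP, and the two other levels are single points on those structures.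

How does the number differ when the same structures are evaluated at another level? Taking the same functional without its added term as the starting case, in electronic energy in the gas phase, the change from B3LYP-D3(BJ)/def2-SVP to B3LYP/def2-SVP//B3LYP-D3(BJ)/def2-SVP raises the barrier, counted from the separated molecules, by 6.9 kcal/mol. What does the remaining level do? Here, in electronic energy in the gas phase, the change from B3LYP-D3(BJ)/def2-SVP to M06-2X/def2-TZVP//B3LYP-D3(BJ)/def2-SVP raises the barrier, counted from the separated molecules, by 3.8 kcal/mol.

How high, then, is the barrier itself in each case? At the geometry's own level the calculation yields a barrier in electronic energy above the separated molecules at B3LYP-D3(BJ)/def2-SVP in the gas phase that comes to 25.3 kcal/mol. Next in the list stands a barrier in electronic energy above the separated molecules at B3LYP/def2-SVP//B3LYP-D3(BJ)/def2-SVP in the gas phase that comes to 32.2 kcal/mol. The remaining single point delivers a barrier in electronic energy above the separated molecules at M06-2X/def2-TZVP//B3LYP-D3(BJ)/def2-SVP in the gas phase that comes to 29.1 kcal/mol.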